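What does the forecaster have in front of it? It has the drawn structures, the bonds that change, the level, the medium and the question put to it. It has no number of the calculation: no energy, no length, no charge. We put the same drawing on the board: `Clc1ccccc1/[N:1]=[CH:9]/[C:7]1=[C:5]([CH3:2])CCC1>>Clc1ccccc1[NH:1]/[CH:9]=[C:7]1/CCC[C:5]1=[CH2:2]`. As drawn, from left to right, this step is a [1,5] sigmatropic shift of hydrogen from a methyl group, cis to the imine carbon and facing the lone pair of nitrogen, to the nitrogen of a 1-azadiene, giving a dienamine.

Let us read the drawing from left to right. The five-membered carbocycle carries a methyl group on C5 and, on its neighbour C7, the imine carbon C9. The nitrogen N1 bears the chlorinated benzene ring. C5 and C7 share the ring double bond, C9 and N1 share the imine double bond, and C7-C9 joins the two. The chain C2, C5, C7, C9, N1 runs from the methyl carbon to the nitrogen. H2 sits on C2 in the reactant and on N1 in the product: H2-C2 breaks and H2-N1 forms. Along the chain, C2-C5 rises to a double bond, C5-C7 drops to a single bond, C7-C9 rises to a double bond and C9-N1 drops to a single bond. On the right of the arrow the ring carries an exocyclic methylene at C5.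

From these drawings, how high should the climb be, and what should the saddle point look like? The forecaster reasoned that the plain methyl carbon was a poor donor of hydrogen. It reasoned that the lone pair and the polar imine bond made nitrogen a good acceptor. The forecaster judged that the conjugated chain pre-organised the cyclic geometry and limited the entropic penalty. The forecaster concluded that these points gave a barrier it could put a figure on. The forecaster expected the product to lie above the reactant. The saddle point should then lie past the midpoint of the path, with the transfer leaning late. It expected H2-C2 to be stretched further than H2-N1 at the saddle point.

Now we turn to the calculation. Unless the sentence names something else, read every energy as free energy (low modes after Grimme, 1 M) at ωB97M-V/def2-TZVP on geometries from B3LYP-D3(BJ)/def2-SVP in the gas phase and every barrier as measured from the reactant at its lowest located minimum. The climb comes out as a 30.3 kcal/mol barrier above the reactant at its lowest located minimum, in free energy (low modes after Grimme, 1 M) at ωB97M-V/def2-TZVP//B3LYP-D3(BJ)/def2-SVP in the gas phase. The blind forecast of 32.0 kcal/mol for the barrier in free energy (low modes after Grimme, 1 M) above the reactant at its lowest located minimum at ωB97M-V/def2-TZVP//B3LYP-D3(BJ)/def2-SVP in the gas phase proved 1.7 kcal/mol too high, which counts as a hit. For the whole step the calculation has a reaction energy that comes to 6.1 kcal/mol between the reactant and the product, each at its lowest located minimum, in free energy (low modes after Grimme, 1 M) at ωB97M-V/def2-TZVP//B3LYP-D3(BJ)/def2-SVP in the gas phase.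

Next, the saddle point itself. It carries a single imaginary frequency of 1868i cm-1. H2-N1 makes up 53% of the stretching of the two forming and breaking bonds in the imaginary mode, and H2-C2 makes up 47% of the stretching of the two forming and breaking bonds in the imaginary mode. The path has a single stage.

Take the carbon side. The reactant has H2-C2 measuring 1.10 Å at the reactant end of the path, and the optimised saddle point has H2-C2 measuring 1.39 Å at the transition state. The forecast of 1.42 Å for H2-C2 proved 0.03 Å too long, which counts as a hit. On the nitrogen side the product has H2-N1 measuring 1.02 Å at the product end of the path, and the saddle point has H2-N1 measuring 1.34 Å at the transition state. The forecast of 1.32 Å for H2-N1 proved 0.02 Å too short, which counts as a hit.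

By bond order is meant the Wiberg bond order in the IAO basis, by charge the IAO charge, at B3LYP-D3(BJ)/def2-SVP. With that settled, we ask how far the bonds have come. The two bonds to the migrating hydrogen show H2-N1 with a bond order of 0.43 at the transition state and H2-C2 with a bond order of 0.44. Along the chain we read C2-C5 with a bond order of 1.36, C5-C7 with a bond order of 1.37 and C7-C9 with a bond order of 1.38. The nitrogen end shows C9-N1 with a bond order of 1.44.

The charges go beside their reactant values. For the migrating hydrogen we read 0.17 e on H2 at the reactant end of the path, then 0.22 e on H2 at the transition state. For the methyl carbon the values are -0.40 e on C2 at the reactant end of the path, then -0.45 e on C2 at the transition state. For the nitrogen they are -0.26 e on N1 at the reactant end of the path, then -0.26 e on N1 at the transition state.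

Last comes the progress of the transfer. H2-N1 has covered 49% of the way to its product bond order, and H2-C2 has covered 53% of the way to its product bond order. On average the two forming and breaking bonds stand at 51% of their change in bond order. The blind forecast that the transition state would be late does not hold: the saddle point is central.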